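The forecaster's first thought on seeing the structures is that three things should happen in one event. Let us put the step on the board: `C=[C:1](C)[C:9](C)(C[OH:6])[CH:5]=[O:4]>>C=[C:1](C)[CH:5]([OH:4])[C:9]1(C)C[O:6]1`. Reading the drawing, we see a quaternary carbon, C9, that carries a methyl group, the aldehyde carbon C5, the hydroxymethyl arm ending in O6 and H6, and the alkenyl carbon C1. In the product C1 sits on C5, O6 is tied to C9 in a three-membered ring, and the former H6 sits on O4. So C5-C1 forms, C9-O6 forms and O4-H6 forms, while C9-C1 breaks and O6-H6 breaks.

The forecaster pictured the alkenyl group bridging C9 and C5 through its pi system on the way across. It reasoned that C9-C1 would then need to be only partly broken while C5-C1 is partly made. The forecaster argued that O6 should push in from the other side of C9 as an internal nucleophile, so that C9 would never be left as a bare cation. It thought that the proton should arrive at O4 as the carbonyl carbon receives the group. The forecaster judged that closing a three-membered ring onto a quaternary centre should be costly, and that moving a proton through a constrained arrangement with no surroundings to steady the charges would add to the cost. For the geometry it expected the new carbon-carbon bond to be still long at the saddle point, with O6 approaching C9 but the ring bond not yet made. The forecaster concluded that making and breaking would balance in a bridged shift, and that the saddle point should therefore sit midway.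

Now we turn to the calculation, and we start with geometry. The reacting atoms form a ring of six atoms at the transition state. We take the migrating group's new bond, and the optimised saddle point has C5-C1 measuring 1.62 Å at the transition state, against C5-C1 measuring 1.52 Å at the product end of the path. The blind forecast of 2.20 Å for C5-C1 at the transition state was 0.58 Å too long. The bond that the group leaves appears as C9-C1 measuring 2.21 Å, and it starts as C9-C1 measuring 1.53 Å at the reactant end of the path.

Next we look at the oxygen closing on C9. Here we find C9-O6 measuring 2.11 Å at the transition state, where the finished ring has C9-O6 measuring 1.44 Å at the product end of the path. On this distance, the blind forecast of 1.95 Å for C9-O6 at the transition state was 0.16 Å too short. The proton is still near its old oxygen, with O6-H6 measuring 1.08 Å and O4-H6 measuring 1.44 Å.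

How far has each bond come? A word on definitions: charges are IAO charges and bond orders are Wiberg bond orders in the IAO basis, at B3LYP-D3(BJ)/def2-SVP. For the two carbon-carbon bonds, C5-C1 stands at 79% of its change in bond order at the transition state, and C9-C1 stands at 80% of its change in bond order. For the ring closure, C9-O6 stands at 25% of its change in bond order. For the proton, O4-H6 stands at 30% of its change in bond order, and O6-H6 stands at 29% of its change in bond order. So the forecaster's guess that the proton would arrive at O4 as C5 receives the group does not hold: the proton lags behind. As for the sequence, along the path C9-O6 lags behind C9-C1, and along the path C5-C1 changes before O4-H6. The charge on C9 is worth writing next to this: we go from C9 with a charge of -0.03 e at the reactant end of the path to C9 with a charge of 0.20 e at the transition state. On the carbonyl oxygen we go from O4 with a charge of -0.38 e at the reactant end of the path to O4 with a charge of -0.64 e at the transition state. Then the overall tally: on average the several forming and breaking bonds stand at 48% of their change in bond order. Where the saddle point lies on the path is the question that belongs here, and the blind forecast that the transition state would be central holds: the transition state is central.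

Finally the energies, and for these energies are given in electronic energy at ωB97M-V/def2-TZVP//B3LYP-D3(BJ)/def2-SVP in the gas phase, unless something else is named, and a barrier is counted from the minimum at the reactant end of the path. The step ends with a reaction energy of 17.2 kcal/mol in electronic energy between the minima at the two ends of the path at ωB97M-V/def2-TZVP//B3LYP-D3(BJ)/def2-SVP in the gas phase. Two other functionals on the same geometries give us a barrier in electronic energy above the minimum at the reactant end of the path at B3LYP-D3(BJ)/def2-SVP in the gas phase that comes to 64.2 kcal/mol and a barrier in electronic energy above the minimum at the reactant end of the path at M06-2X/def2-TZVP//B3LYP-D3(BJ)/def2-SVP in the gas phase that comes to 67.8 kcal/mol. The height we want on the board is a barrier in electronic energy above the minimum at the reactant end of the path at ωB97M-V/def2-TZVP//B3LYP-D3(BJ)/def2-SVP in the gas phase that comes to 66.8 kcal/mol. The blind forecast of 42.0 kcal/mol for the barrier in electronic energy above the minimum at the reactant end of the path at ωB97M-V/def2-TZVP//B3LYP-D3(BJ)/def2-SVP in the gas phase was 24.8 kcal/mol too low.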